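`C[Si:7](C)(C)[C@@H:1]1[CH:6]=[CH:9][CH:5]=[C:8]1C1CC1`

Five carbons make up the central ring of the reactant. C1 is its one saturated ring carbon, and it carries a hydrogen and the trimethylsilyl group, whose silicon is Si7. Its ring neighbour C8 carries a cyclopropyl group and no hydrogen. C8 is joined to C5 by a double bond, as C6 is to C9. The step as drawn is `C[Si:7](C)(C)[C@@H:1]1[CH:6]=[CH:9][CH:5]=[C:8]1C1CC1>>C[Si:7](C)(C)[C@:8]1(C2CC2)[CH:1]=[CH:6][CH:9]=[CH:5]1`.

Reading the two sides, Si7-C1 breaks and Si7-C8 forms. C1-C6 and C5-C9 rise to double bonds, while C8-C5 and C9-C6 drop to single bonds.

As drawn, from left to right, this step is a [1,5]-sigmatropic shift of a silyl group around a cyclopentadiene ring.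

From the structures alone, one would expect a single transition state with the silicon bridging C1 and C8. The forecaster reasoned that a large, polarizable silicon could span two carbons at low cost. The five-membered ring should hold the departing and arriving carbons close and ask for scant distortion. The cyclopropyl group should ease the shift slightly. Both silicon-carbon bonds should be partly present at once, and neither should finish before the other begins. The path should then run as one continuous stage. The quaternary centre forming on C8 should push the transition state slightly toward the product side. The forecaster argued that the symmetry of the shifting framework would keep it near the midpoint.

Two conventions fix the numbers from here on. What follows is electronic energy at B3LYP-D3(BJ)/def2-SVP in the gas phase wherever nothing else is named, with each barrier counted from the minimum at the reactant end of the path. The bond orders are of Wiberg's kind, in the IAO basis and the charges are IAO charges.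

Take Si7 and its contacts to C1 and C8. 26% into the stretch of the path in which the bonds change, the electronic energy at B3LYP-D3(BJ)/def2-SVP in the gas phase stands at 13.1 kcal/mol above the minimum at the reactant end of the path; Si7-C8 is 2.46 Å long (bond order 0.14), Si7-C1 is 2.03 Å long (0.63).

Where does the transition state lie? The transition state comes at 49% of the stretch of the path in which the bonds change. The blind forecast that the transition state would be central holds: judged by how far the bond changes have come, the transition state is central.

How high is it? The calculation gives a 17.3 kcal/mol barrier in electronic energy above the minimum at the reactant end of the path at B3LYP-D3(BJ)/def2-SVP in the gas phase. Beside it stands a 15.5 kcal/mol barrier in electronic energy above the minimum at the reactant end of the path at ωB97M-V/def2-TZVP//B3LYP-D3(BJ)/def2-SVP in the gas phase. The blind forecast of 16.0 kcal/mol for the barrier in electronic energy above the minimum at the reactant end of the path at B3LYP-D3(BJ)/def2-SVP in the gas phase came out 1.3 kcal/mol too low, which counts as a hit.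

Do Si7-C1 and Si7-C8 change in turn or in one movement? The blind forecast that the two bonds would change together along the path holds: along the path Si7-C1 and Si7-C8 change together. Si7-C1 reaches half of its change at 50% of the stretch of the path in which the bonds change, and Si7-C8 reaches half of its change at 52% of that stretch. At the transition state, Si7-C1 and Si7-C8 are about equally far along.

As for the shape of the whole path, the blind forecast that the path would run in one stage holds: the path runs in one stage.

Return to Si7, between C1 and C8. 50% into the stretch of the path in which the bonds change, the electronic energy at B3LYP-D3(BJ)/def2-SVP in the gas phase stands at 17.3 kcal/mol above the minimum at the reactant end of the path; Si7-C8 is 2.24 Å long (bond order 0.36), Si7-C1 is 2.20 Å long (0.39). The point at 50% of that stretch is not the path's end: its energy stands 12.8 kcal/mol above the minimum at the product end of the path. The step carries a reaction energy of 4.5 kcal/mol in electronic energy between the minima at the two ends of the path at B3LYP-D3(BJ)/def2-SVP in the gas phase.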